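At the reactant end of the path every bond stands as drawn in two molecules, the azomethine ylide `[CH2:5]=[NH+:4][CH2-:1]` and the alkyne `C[C:3]#[C:2]c1ccccc1`. The step as a whole is written `[CH2:5]=[NH+:4][CH2-:1].C[C:3]#[C:2]c1ccccc1>>C[C:3]1=[C:2](c2ccccc2)[CH2:1][NH:4][CH2:5]1`. As drawn, from left to right, this step is a 1,3-dipolar cycloaddition of an azomethine ylide to an alkyne.

In the ylide a chain of three heavy atoms runs from C5 through N4 to C1. C5 is a methylene carbon joined to N4 by a double bond, N4 bears one hydrogen and the formal positive charge, and C1 is a methylene carbon with the formal negative charge. In the alkyne, C2 and C3 are joined by a triple bond; C2 bears the phenyl group and C3 the methyl group.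

The drawn product holds a five-membered ring with one nitrogen atom. Going round that ring, the atoms are N4, C1, C2, C3 and C5. Two bonds form: C5-C3 joins one methylene end of the ylide to the methyl-bearing alkyne carbon, and C1-C2 joins the other methylene end to the phenyl-bearing carbon. C5-N4 drops to a single bond, and C3-C2 is drawn as a double bond in the ring. Both formal charges are gone in the product, where N4 is a neutral amine nitrogen with its hydrogen still in place. The phenyl group stays on C2 and the methyl group on C3.

Throughout, energies are given in electronic energy at B3LYP-D3(BJ)/def2-SVP in the gas phase, unless something else is named, and a barrier is counted from the complex of the two partners. For the bonds, the charges are IAO charges and the bond orders are of Wiberg's kind, in the IAO basis. Two pairs of atoms are the ones to look at along the path: C5 with C3, and C1 with C2. Once 2% of the stretch of the path in which the bonds change lies behind, the electronic energy at B3LYP-D3(BJ)/def2-SVP in the gas phase has come to 5.8 kcal/mol above the complex of the two partners; C5-C3 measures 2.81 Å (bond order 0.06), C1-C2 measures 2.88 Å (0.05).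

How high does the path climb? In the calculation, the climb comes out as an 8.2 kcal/mol barrier at B3LYP-D3(BJ)/def2-SVP in the gas phase, in electronic energy, above the complex of the two partners. Beside it stands an 8.8 kcal/mol barrier at ωB97M-V/def2-TZVP//B3LYP-D3(BJ)/def2-SVP in the gas phase, in electronic energy, above the complex of the two partners.

Where does the transition state lie? 30% of the stretch of the path in which the bonds change lies before the transition state. How far have the bond changes come there? Judged by how far the bond changes have come at the transition state, 20% on average (under 40% early, over 60% late), the transition state is early; the per cent of the stretch says where it lies on the way, which is another measure. The path runs in one stage.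

On the product side of the transition state the same four atoms, C5, C3, C1 and C2, are the ones to look at. Once 74% of the stretch of the path in which the bonds change lies behind, the electronic energy at B3LYP-D3(BJ)/def2-SVP in the gas phase has come to 22.4 kcal/mol below the complex of the two partners; C5-C3 measures 1.77 Å (bond order 0.84), C1-C2 measures 2.04 Å (0.68). From the point at 74% of that stretch the energy has 49.7 kcal/mol yet to fall to the minimum at the product end of the path. The calculation gives a -72.1 kcal/mol reaction energy at B3LYP-D3(BJ)/def2-SVP in the gas phase, in electronic energy, between the minima at the two ends of the path.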